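Begin at the reactant end of the path, with nothing taken on trust and only the drawing to go on: `CC(C)O[CH2:8][CH2:4][S@@:5](C)=[O:7]`. Read it atom by atom. An isopropyl group sits on an ether oxygen, and that oxygen is bonded to C8. C8 bears the hydrogen H8 and is joined to C4. C4 is a methylene carbon bonded to the sulfur S5, and S5 carries a methyl group and the oxygen O7, drawn with a double bond.

Now the whole change as drawn: `CC(C)O[CH2:8][CH2:4][S@@:5](C)=[O:7]>>CC(C)O[CH:8]=[CH2:4].C[S:5][OH:7]`. As drawn, from left to right, this step is a sulfoxide syn elimination.

The two sides of the arrow can be compared atom by atom. H8 leaves C8 and ends up on O7, so H8-C8 breaks and H8-O7 forms. S5 parts from C4, so C4-S5 breaks as well. On the carbon side, C8-C4 rises to a double bond, and that gives `[CH2:4]=[CH:8]OC(C)C`. On the sulfur side, S5 keeps its methyl group and O7, S5-O7 drops to a single bond, and O7 now holds the former H8, which gives `CSO`. One molecule goes in and two come out.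

A drawing holds no lengths and no energies, and a sceptic accepts neither until the calculation supplies them. Its conventions come next. The level is B3LYP-D3(BJ)/def2-SVP in the gas phase and the energies are given in electronic energy, unless something else is named; a barrier is counted from the minimum at the reactant end of the path. By bond order is meant the Wiberg bond order in the IAO basis.

The atoms to check are H8, O7 and S5. Where do H8-O7, H8-C8 and C4-S5 stand near the start of the stretch? 4% into the stretch of the path in which the bonds change, the electronic energy at B3LYP-D3(BJ)/def2-SVP in the gas phase stands at 7.0 kcal/mol above the minimum at the reactant end of the path; H8-O7 is 1.97 Å long (bond order 0.05), H8-C8 is 1.11 Å long (0.88), C4-S5 is 2.03 Å long (0.78).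

Where does the transition state lie? The transition state lies at 56% of the stretch of the path in which the bonds change. What do H8-O7, H8-C8 and C4-S5 measure at that very point? 56% into the stretch of the path in which the bonds change, the electronic energy at B3LYP-D3(BJ)/def2-SVP in the gas phase stands at 27.3 kcal/mol above the minimum at the reactant end of the path; H8-O7 is 1.30 Å long (bond order 0.40), H8-C8 is 1.33 Å long (0.48), C4-S5 is 2.46 Å long (0.39).

How high is that saddle point, counted properly? The climb comes out as a barrier of 27.3 kcal/mol in electronic energy above the minimum at the reactant end of the path at B3LYP-D3(BJ)/def2-SVP in the gas phase. Beside it stands a barrier of 40.1 kcal/mol in electronic energy above the minimum at the reactant end of the path at ωB97M-V/def2-TZVP//B3LYP-D3(BJ)/def2-SVP in the gas phase.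

How much of their change in bond order have H8-O7, H8-C8 and C4-S5 made by then? The three forming and breaking bonds have made 51% of their change in bond order at the transition state, on average: by that measure (under 40% early, over 60% late) it is central; where it lies on the way, in per cent of the stretch, is another measure. The path has a single stage.

The same three bonds get one more check, with H8 now the atom to watch. How do H8-O7, H8-C8 and C4-S5 stand near the close of the stretch? 99% into the stretch of the path in which the bonds change, the electronic energy at B3LYP-D3(BJ)/def2-SVP in the gas phase stands at 9.3 kcal/mol above the minimum at the reactant end of the path; H8-O7 is 0.99 Å long (bond order 0.79), H8-C8 is 1.92 Å long (0.06), C4-S5 is 2.75 Å long (0.07). Even so, at 99% of that stretch the path is not yet at its end: the energy there lies 12.5 kcal/mol above the minimum at the product end of the path. The step carries a reaction energy in electronic energy between the minima at the two ends of the path at B3LYP-D3(BJ)/def2-SVP in the gas phase that comes to -3.2 kcal/mol. Oxidised sulfur needs a larger basis than def2-SVP. This step's reaction energy is better taken from ωB97M-V/def2-TZVP, which on the same geometries gives +6.2 kcal/mol. In electronic energy the step is therefore uphill, not downhill.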